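Take a look at this molecule with me: `C[S@:2](=[O:7])[C:1](C)(C)[CH2:5]c1c(F)c(F)c(F)c(F)c1F`. What sits around the reacting atoms? The sulfur S2 carries a methyl group and the oxygen O7, and it is bonded to the carbon C1. C1 in turn carries two methyl groups and the methylene carbon C5, and C5 bears a pentafluorophenyl ring. Where can O7 find a hydrogen? You have two kinds on the carbons next to C1: those of the methylene group and those of the methyl groups. That gives you a fork.

Here is the methylene hydrogen path: `C[S@:2](=[O:7])[C:1](C)(C)[CH2:5]c1c(F)c(F)c(F)c(F)c1F>>C[S:2][OH:7].C[C:1](C)=[CH:5]c1c(F)c(F)c(F)c(F)c1F`. Read it through with me. H5 leaves C5 for O7, so H5-C5 breaks and H5-O7 forms. C1-S2 breaks in the same step, S2-O7 drops to a single bond, and C5-C1 rises to a double bond. The new alkene is `CC(C)=Cc1c(F)c(F)c(F)c(F)c1F`, with the ring on its double bond.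

And the other branch? Here is the methyl hydrogen path: `C[S@:2](=[O:7])[C@@:1](C)(Cc1c(F)c(F)c(F)c(F)c1F)[CH3:3]>>C[S:2][OH:7].C[C:1](Cc1c(F)c(F)c(F)c(F)c1F)=[CH2:3]`. Now the hydrogen is H3, on the methyl carbon C3. H3-C3 breaks, H3-O7 forms and C1-S2 breaks once again, while S2-O7 drops to a single bond and C3-C1 rises to a double bond. The sulfur fragment is the same on both branches, and this time the alkene is `C=C(C)Cc1c(F)c(F)c(F)c(F)c1F`, with the ring still one carbon away from its double bond.

What would you expect from the structures alone? The forecaster reasoned that the carbon giving up its hydrogen would take on partial negative charge at the transition state. It thought that the five fluorines of the ring would help C5 bear that charge as H5 moves toward O7. The forecaster reasoned that a hydrogen on C3 would have no such help. It expected that the new double bond of the methylene path would gain conjugation with the ring and, mistakenly, extra alkyl substitution; in fact the only extra substituent is the ring itself. The forecaster reasoned that part of this gain would already be felt at the transition state. The forecaster expected that the methylene hydrogen path would have the lower barrier.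

Energies are given in electronic energy at ωB97M-V/def2-TZVP//B3LYP-D3(BJ)/def2-SVP in the gas phase and a barrier is counted from the reactant at its lowest located minimum, unless something else is named. The blind forecast that the methylene hydrogen path would have the lower barrier does not hold: the barrier in electronic energy above the reactant at its lowest located minimum at ωB97M-V/def2-TZVP//B3LYP-D3(BJ)/def2-SVP in the gas phase on the methyl hydrogen path, 35.4 kcal/mol, and that on the methylene hydrogen path, 34.6 kcal/mol, are about the same.

What do the two saddle points look like? On the methylene branch, the optimised structure has 1.28 Å for H5-O7 and 1.33 Å for H5-C5 and 2.45 Å for C1-S2 at the transition state of the methylene hydrogen path. The bond orders are of Wiberg's kind, in the IAO basis, at B3LYP-D3(BJ)/def2-SVP. On that scale, H5-O7 has made 49% of its change in bond order at the transition state of the methylene hydrogen path, H5-C5 has made 51% of its change in bond order and C1-S2 has made 50% of its change in bond order. At the transition state of the methylene hydrogen path, H5-O7, H5-C5 and C1-S2 are about equally far along.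

Now turn to the methyl branch, whose saddle point has 1.29 Å for H3-O7 and 1.32 Å for H3-C3 and 2.50 Å for C1-S2 at the transition state of the methyl hydrogen path. H3-O7 has made 47% of its change in bond order, H3-C3 has made 49% of its change in bond order and C1-S2 has made 56% of its change in bond order. At the transition state of the methyl hydrogen path, H3-C3 and H3-O7 are about equally far along. The transition state is central in both paths.

Where does that leave the fork? The barrier in electronic energy above the reactant at its lowest located minimum at ωB97M-V/def2-TZVP//B3LYP-D3(BJ)/def2-SVP in the gas phase of the methylene hydrogen path and that of the methyl hydrogen path lie 0.8 kcal/mol apart, which counts as about the same. The methylene hydrogen path and the methyl hydrogen path lie too close to name a winner.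

In what do the two saddle points differ? Look at C1-S2, the bond that breaks on both branches. C1-S2 at the transition state of the methylene hydrogen path, 2.45 Å, is shorter than that bond at the transition state of the methyl hydrogen path, 2.50 Å. As for its bond order, the share of its change in bond order that C1-S2 has made at the transition state of the methyl hydrogen path, 56%, is larger than that at the transition state of the methylene hydrogen path, 50%.

What about the products? The reaction energy in electronic energy between the separate, relaxed molecules of the two sides at ωB97M-V/def2-TZVP//B3LYP-D3(BJ)/def2-SVP in the gas phase on the methylene hydrogen path, 16.8 kcal/mol, is lower than that on the methyl hydrogen path, 18.6 kcal/mol.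

Finally, go back to the method used for the geometries: the barrier in electronic energy above the reactant at its lowest located minimum at B3LYP-D3(BJ)/def2-SVP in the gas phase on the methylene hydrogen path, 21.8 kcal/mol, is lower than that on the methyl hydrogen path, 23.1 kcal/mol.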